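Across this step the thiophene keeps its ethyl ester, its fused cyclohexanone ring and its sulfide link, and copper keeps both phosphorus atoms of its chelate ring. The step is `[CuH:1]<-1<-2(<-[P](CC[P:5]1(C(C)C)C(C)C)(C(C)C)C(C)C)<-[CH2:3]=[CH:4]2CSc1sc(c2c1C(CCC2)=O)C(OCC)=O>>[Cu:1]<-1([C@H:4](CSc2sc(C(OCC)=O)c3CCCC(c23)=O)[CH3:3])<-[P](CC[P:5]1(C(C)C)C(C)C)(C(C)C)C(C)C`.

What happens here is the shift of a hydride from copper to the end carbon of a bound alkene. At the start Cu1 carries bis(diisopropylphosphino)ethane, and the same copper holds H1 and, side-on, the terminal alkene C3 and C4 of an allyl group on sulfur. As drawn, C3-H1 forms, and Cu1-H1 and Cu1-C3 break. In the end drawing C4 carries copper, C3 is a methyl group, and the methylene next to sulfur stays on C4. OrbMol v2 (a neural network potential) yielded the energies and structures; OrbMol v2 approximates ωB97M-V/def2-TZVPD, and a small network taught at that level on similar steps corrected both geometries and energies.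

The drawing leaves several matters open. Which alkene carbon ends on copper? The direction of addition was set by the drawing and not found by the calculation, and the direction with Cu1 on C3 is not told here. Does the hydride reach the ketone or the ester before the alkene? Whether the hydride would take another group of the molecule first was not examined. Which spin state does the path keep? The complex was taken as a singlet throughout. Do the neighbouring stages enter this account? Only this step of the cycle was calculated.

Now take the moving hydrogen. Cu1-H1 goes from 1.58 Å in the reactant form to 1.60 Å at the saddle. At the saddle point C3-H1 is 1.69 Å, in the product form 1.09 Å. Then follow the metal and the carbon pair. Cu1-C3 runs from 2.11 Å through 2.08 Å at the saddle point to 2.96 Å. C4-C3 goes from 1.37 Å in the reactant form to 1.42 Å at the saddle point and to 1.53 Å in the product form. The chelate and the new metal-carbon bond complete the picture. Cu1-C4 is 2.01 Å in the product form, and at the saddle point Cu1-P5 is 2.30 Å, in the product form 2.38 Å.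

Energies are gas-phase electronic energy, measured from the starting form. The hydride shift has a barrier of 6.3 kcal/mol. One starting conformer lies behind the barrier. The end lies 18.3 kcal/mol below the start, and the product form has an activation barrier of 24.6 kcal/mol for the way back. Electronic energies contain no zero-point energy, and a hydrogen moves in this step.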